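`CC[C@@:3]1(c2ncco2)[CH2:2][C:4](=O)[O:9]1`

The groups on the reacting atoms can be read straight off the drawing: C3 carries an ethyl group and an oxazole ring, C2 is a bare methylene, and C4 is a carbonyl carbon: `CC[C@@:3]1(c2ncco2)[CH2:2][C:4](=O)[O:9]1>>CC[C:3](c1ncco1)=[O:9].O=[C:4]=[CH2:2]`.

The step drawn here, read from left to right, is a [2+2] cycloreversion of a beta-lactone to a ketene and a carbonyl compound.

The starting material is one molecule, built around a lactone ring of four atoms. Going round that ring, C3 is joined to C2, C2 to C4, C4 to O9, and O9 back to C3. C3 bears no hydrogen: its four bonds go to the ethyl group, the oxazole ring, C2 and O9, and it is the one stereocentre in the molecule. The ethyl group is joined to C3 through its methylene end. The oxazole is a five-membered ring with one nitrogen and one oxygen, and it is joined to C3 through the ring carbon that stands between those two atoms. C2 bears two hydrogens and links C3 to C4. C4 bears a carbonyl oxygen outside the ring, and its other two bonds go to C2 and O9. O9 is the ring oxygen of the ester group, with C3 on one side and C4 on the other.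

Two bonds of the lactone ring break: C2-C3 breaks, and O9-C4 breaks. The one molecule comes apart into two, and the ethyl group and the oxazole ring stay as drawn on both sides of the arrow. C3-O9 rises to a double bond, giving the ketone `CC[C:3](=[O:9])c1ncco1`, in which C3 bears the ethyl group and the oxazole ring. C2-C4 rises to a double bond, giving the ketene `[CH2:2]=[C:4]=O`, with C2 bearing two hydrogens and C4 the carbonyl oxygen.

In this class one molecule passes through the saddle point; level, geometries and harmonic frequencies: B3LYP-D3(BJ)/def2-SVP, gas phase; both barriers count from the reactant at its lowest located minimum. The energy that vibrations keep at absolute zero, the zero-point energy, differs between starting point and saddle point: that difference is added. This reaction's barrier: 49.2 kcal/mol in electronic energy, 46.1 kcal/mol with zero-point energy; the correction is -3.1 kcal/mol. 166 reactions of the class are counted: their median correction is -3.0 kcal/mol, and four of five run from -3.5 kcal/mol to -2.6 kcal/mol. What to try on a further reaction of the class: take off 3.0 kcal/mol, allow a margin of 0.5 kcal/mol; at least four cases in five stayed inside that. What the median correction gives here, 46.2 kcal/mol, misses the computed 46.1 kcal/mol by 0.1 kcal/mol: inside the margin.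

How often such an estimate holds was counted on some computed cases of the class; for further cases it may hold less often.

This step's electronic barrier is better taken from ωB97M-V/def2-TZVP, which on the same geometries gives 57.6 kcal/mol.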